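The pentafluorophenyl member is `C/[N:1]=[N+:9](\C)[N-:4]c1c(F)c(F)c(F)c(F)c1F.Cl[C:7]#[CH:6]>>C[N:1]1[N:9](C)[N:4](c2c(F)c(F)c(F)c(F)c2F)[CH:6]=[C:7]1Cl` and the trifluoroacetyl member is `C/[N:1]=[N+:9](\C)[N-:4]C(=O)C(F)(F)F.Cl[C:7]#[CH:6]>>C[N:1]1[N:9](C)[N:4](C(=O)C(F)(F)F)[CH:6]=[C:7]1Cl`.

As drawn, from left to right, either reaction is a 1,3-dipolar cycloaddition of an azimine to an alkyne.

Both reactions use the same alkyne, chloroacetylene, with chlorine on C7 and hydrogen on C6, and the same three-nitrogen chain on the other partner. That chain is the azimine: N1 has a methyl group and a double bond to N9; N9 has a methyl group and a formal positive charge; N4 has a formal negative charge. Two bonds form in either reaction, N1-C7 and N4-C6, so the two ends of the chain close onto the two alkyne carbons. No bond breaks. N1-N9 drops to a single bond, and C7-C6, a triple bond as drawn, ends as a double bond. The one group that differs stands on N4, directly on an atom that gains a bond. In the pentafluorophenyl member, N4 is bonded to a benzene ring carbon, and the other five ring carbons each have a fluorine. In the trifluoroacetyl member, N4 is bonded to a carbonyl carbon, and that carbon has a trifluoromethyl group. Each product is a neutral five-membered ring of N1, N9, N4, C6 and C7, with methyl groups on N1 and N9, chlorine on C7, hydrogen on C6 and the varied group on N4.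

No lower barrier is named where the two lie within 1.0 kcal/mol; one set of geometries, from the gas phase, serves both media; all barriers here are electronic energies from one level, B3LYP-D3(BJ)/def2-SVP; for either member a barrier is the height above the separated molecules.

In the gas phase the calculation gives 9.4 kcal/mol for the pentafluorophenyl member and 6.3 kcal/mol for the trifluoroacetyl member: the two lie 3.1 kcal/mol apart, and the trifluoroacetyl member has the lower barrier.

In a conductor-like polarizable continuum model of acetonitrile one finds a barrier of 13.0 kcal/mol for the pentafluorophenyl member and of 11.6 kcal/mol for the trifluoroacetyl member; between the two lies a gap of 1.4 kcal/mol, the trifluoroacetyl member being the lower.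

Between the gas phase and the conductor-like model of acetonitrile the two barriers move by +3.6 kcal/mol (the pentafluorophenyl member) and +5.3 kcal/mol (the trifluoroacetyl member); the trifluoroacetyl member's barrier less the pentafluorophenyl member's makes a gap of -3.1 kcal/mol before the change and of -1.4 kcal/mol after, a move of 1.7 kcal/mol.

Taking the counted pairs of the class together, 354 pairs of 297 reactions, the median size of a barrier's move is 3.7 kcal/mol, that of a gap's move 1.1 kcal/mol; 2.1 kcal/mol or less is the move of eight gaps in ten; where the gap is called in the gas phase, in 213 pairs, the order holds in the conductor-like model of acetonitrile in 173, turns in 2 and is too close to call in 38; this pair is one of those counted.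

As for a further pair of this class, carry the gap over from the gas phase to the conductor-like model of acetonitrile unchanged and allow 2.1 kcal/mol, which covers eight cases of ten; against a gap's 1.1 kcal/mol, a barrier's own median move is 3.7 kcal/mol: twice as much or more; the 2.1 kcal/mol comes from the spread of the gaps' moves and says nothing of the error of the continuum model.

The gap of this pair moves by 1.7 kcal/mol, which lies within the 2.1 kcal/mol that covers eight cases of ten; the trifluoroacetyl member has the lower barrier in the gas phase and in the conductor-like model of acetonitrile alike: the order holds.

How often such an estimate holds was counted on some computed cases of the class; for further cases it may hold less often.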